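`[H]/[N:2]=[CH:1]/[C:4](C(=O)O)([NH2:8])[CH2:3]C`

A carboxylic acid group, an amino group and an ethyl group all sit on one carbon of the reactant, C4, and C1, the carbon of an imine, is its remaining neighbour. The amino nitrogen is N8, which carries H8 and a second hydrogen. The ethyl group is joined to C4 through its methylene carbon, C3. C1 carries one hydrogen and is doubly bonded to N2, and N2 carries one hydrogen of its own. The step as drawn is `[H]/[N:2]=[CH:1]/[C:4](C(=O)O)([NH2:8])[CH2:3]C>>[H]/[N:8]=[C:4](\C(=O)O)[CH:1]([NH2:2])[CH2:3]C`. The steps of its class are taken from two public data sets and computed anew: those in which the same pattern of bonds between the same elements forms, breaks and changes in order.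

What happens to the ethyl group? It leaves C4 and arrives at C1 with its methylene carbon: C3-C4 breaks and C1-C3 forms. The methyl end stays on C3 as drawn.

What happens to H8? It passes from one nitrogen to the other: N8-H8 breaks and N2-H8 forms. This transfer and the shift of the ethyl group belong to the same step.

What becomes of the two carbon-nitrogen bonds? C4-N8 rises to a double bond, and C1-N2 drops to a single bond.

What does the product hold that is new? C1 now bears the ethyl group, the amino group on N2 and its own hydrogen. C4 now bears the carboxylic acid group and the imine nitrogen N8, with one hydrogen remaining on N8.

Which atoms make up the reacting ring at the saddle point? The reacting atoms form a ring of six atoms there: C1, C3, C4, N8, H8 and N2.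

Counted from the minimum at the reactant end of the path: electronic energies, gas phase, geometries from B3LYP-D3(BJ)/def2-SVP throughout.

+0.2 kcal/mol: by so much this step's barrier moves from B3LYP/def2-SVP, 50.9 kcal/mol, to B3LYP-D3(BJ)/def2-SVP, 51.1 kcal/mol.

In its class, 42 steps computed alike, the same change comes to -0.8 kcal/mol in the median and to between -2.1 kcal/mol and +0.1 kcal/mol in eight of ten: this step lies over the upper end of that span.

In eight of ten or more of these steps the class's median, added to the barrier at B3LYP/def2-SVP, gave the barrier at B3LYP-D3(BJ)/def2-SVP to within 1.3 kcal/mol: on a next step of the class computed alike allow for that much.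

On this step itself 50.9 kcal/mol with the median added gives 50.1 kcal/mol, 1.0 kcal/mol from the 51.1 kcal/mol at B3LYP-D3(BJ)/def2-SVP: within that allowance; that allowance is the span's longer side: a step can lie beyond the nearer end of the span and within the allowance; with nothing added the two barriers lie 0.2 kcal/mol apart; this step is one of the 42 steps counted.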